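Start with what sits on the reacting atoms in `COC(=O)[CH:5]=[N+:4]=[N-:1].N#CC[N:3]=[CH2:9]>>COC(=O)[C@@H:5]1[N:4]=[N:1][N:3](CC#N)[CH2:9]1`. The diazo compound `COC(=O)[CH:5]=[N+:4]=[N-:1]` is a methyl ester with the diazo group on the carbon next to the carbonyl: C5 carries the ester group and one hydrogen and is double-bonded to N4, which has a formal plus charge, while the end nitrogen N1 has a formal minus charge. The imine `[CH2:9]=[N:3]CC#N` is a small molecule: C9 is a bare methylene end with two hydrogens, and N3 carries a cyanomethyl group, a methylene with the cyano group on it. The step drawn here, read from left to right, is a 1,3-dipolar cycloaddition of a diazo compound to an imine. Two new bonds form: C5-C9 joins the diazo carbon to the imine carbon, and N1-N3 joins the end nitrogen to the imine nitrogen. C5-N4 drops to a single bond, and C9-N3 drops to a single bond. The product `COC(=O)[C@H:5]1[CH2:9][N:3](CC#N)[N:1]=[N:4]1` has a five-membered ring and no formal charges; C5 is now a ring carbon bearing the ester group and its hydrogen, C9 a ring methylene, and N3 a ring nitrogen bearing the cyanomethyl group. The two barriers told here count from the separated molecules; in this class two molecules meet at the saddle point; all at B3LYP-D3(BJ)/def2-SVP, geometries and harmonic frequencies too, as ideal gases at 298.15 K and 1 atm each. Three terms lead from the electronic barrier to the free energy of activation: zero-point energy, thermal enthalpy, and minus the temperature times the entropy, each as a change. This step's barrier is 13.8 kcal/mol in electronic energy and 28.4 kcal/mol in free energy: a correction of +14.6 kcal/mol. +13.8 kcal/mol is the entropy term by itself: where two molecules moved and turned freely, one unit does so at the saddle point, and the rest has become vibration. 67 of this class's steps give a median correction of +14.7 kcal/mol; their middle four fifths span +13.8 kcal/mol to +15.9 kcal/mol; the step told here lies inside that range. For a further step of the class: its electronic barrier plus 14.7 kcal/mol, margin 1.2 kcal/mol: enough in at least four of five counted steps. For this step the sum is 28.5 kcal/mol, the computed barrier 28.4 kcal/mol: a gap of 0.1 kcal/mol, inside the margin.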